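Take the reaction as drawn, `COC[CH2:3][CH2:2][S@:9](C)=[O:5]>>COC[CH:3]=[CH2:2].C[S:9][OH:5]`, and read off which groups sit on the reacting atoms and next to them.

As drawn, from left to right, this step is a sulfoxide syn elimination.

The reactant is an unbranched chain with a methoxy group at one end and sulfur at the other. What stands on S9? Three groups as drawn: a methyl group, O5 on a double bond, and the methylene carbon C2. The sulfur is also drawn as a stereocentre. What sits on C2? Its neighbours are S9 and C3, and its two remaining bonds go to hydrogen. C3 is a methylene carbon as well, and one of its two hydrogens is called H3 here. Its other carbon neighbour is a methylene group bearing the methoxy group, which places the ether oxygen one carbon away from C3.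

Now, which bonds change? Look at H3 on both sides of the arrow. It is bonded to C3 on the left and to O5 on the right, so H3-C3 breaks and H3-O5 forms. Next, look at C2. On the left it is bonded to S9, and on the right those two atoms stand in separate molecules, so C2-S9 breaks. Meanwhile C3-C2 rises to a double bond, and S9-O5 drops to a single bond.

What do you have on the right, then? One reactant has become two products. In `[CH2:2]=[CH:3]COC`, C2 is a terminal methylene end, and C3 bears one hydrogen and the methoxymethyl group. In `C[S:9][OH:5]`, S9 bears its methyl group and O5, and O5 now bears the former H3.

In this class one molecule passes through the saddle point; level, geometries and harmonic frequencies: B3LYP-D3(BJ)/def2-SVP, gas phase; both barriers count from the reactant at its lowest located minimum.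

Added here is the change in zero-point energy, the energy that a molecule's vibrations keep even at absolute zero.

A correction of -4.0 kcal/mol leads from 25.5 kcal/mol in electronic energy to 21.5 kcal/mol with zero-point energy.

In the 66 reactions counted for this class the median correction is -4.0 kcal/mol, four in five from -4.3 kcal/mol to -3.6 kcal/mol.

For a further reaction of the class: its electronic barrier less 4.0 kcal/mol, margin 0.4 kcal/mol: enough in at least four of five counted reactions.

For this reaction the median correction gives 21.5 kcal/mol, the computed barrier 21.5 kcal/mol: a gap of 0.0 kcal/mol, inside the margin. This step's electronic barrier is better taken from ωB97M-V/def2-TZVP, which on the same geometries gives 38.0 kcal/mol.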